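`COC(OC)[C:7]#[N+:4][S-:2].CS[CH:8]=[CH2:9]>>COC(OC)[C:7]1=[N:4][S:2][C@@H:8](SC)[CH2:9]1`

`Fc1ccccc1[C:7]#[N+:4][S-:2].CS[CH:8]=[CH2:9]>>CS[C@H:8]1[S:2][N:4]=[C:7](c2ccccc2F)[CH2:9]1`

The pair shown is made of two reactions of a single class: each time, from left to right as drawn, a 1,3-dipolar cycloaddition of a nitrile sulfide to an alkene.

Note to self: one group is swapped, the group on C7, which is a dimethoxymethyl group in the dimethoxymethyl member and a 2-fluorophenyl group in the 2-fluorophenyl member. Left-hand side of each: two separate molecules. One is the nitrile sulfide, a chain of S2, N4 and C7 with a triple bond between N4 and C7, a formal plus on N4 and a formal minus on S2. The other is the alkene: C8 and C9 joined by a double bond, with a methylthio group on C8 and C9 a methylene end. Right-hand side of each: one molecule. It is a five-membered ring of one sulfur, one nitrogen and three carbons. Two new bonds close that ring: C7-C9 forms and S2-C8 forms. C9-C8 drops to a single bond. C7-N4 is drawn triple on the left and double on the right, and the formal charges on N4 and S2 are gone. No bond is drawn as breaking. The changed group sits directly on C7 on both sides, so on an atom whose bonds change: at the carbon end of the nitrile sulfide on the left, on the ring carbon of the carbon-nitrogen double bond on the right.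

Right-hand side less left-hand side, taken between the separate, relaxed molecules of the two sides: that is either member's reaction energy; neither kind of energy has structures of its own: structures and harmonic frequencies are those of B3LYP-D3(BJ)/def2-SVP; a difference of 1.0 kcal/mol or less is too close to call; above that, the lower reaction energy is the more negative or less positive one; only the kind of energy changes; level and medium stay B3LYP-D3(BJ)/def2-SVP and the gas phase; in the zero-point-corrected energy each molecule's electronic energy is raised by the zero-point energy of its harmonic vibrations.

In electronic energy the dimethoxymethyl member shows a reaction energy of -50.1 kcal/mol, the 2-fluorophenyl member one of -45.1 kcal/mol; the two differ by 5.0 kcal/mol, with the dimethoxymethyl member the lower.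

In the zero-point-corrected energy the reaction energy of the dimethoxymethyl member is -46.4 kcal/mol and that of the 2-fluorophenyl member -41.6 kcal/mol: the dimethoxymethyl member is lower in reaction energy by 4.8 kcal/mol.

The 2-fluorophenyl member's reaction energy less the dimethoxymethyl member's equals the energy of an exchange on paper, in which the 2-fluorophenyl member's reaction runs forwards and the dimethoxymethyl member's backwards.

The shifts from electronic energy to the zero-point-corrected energy are +3.7 kcal/mol (the dimethoxymethyl member) and +3.5 kcal/mol (the 2-fluorophenyl member); the difference between the two changes by 0.2 kcal/mol, from +5.0 kcal/mol to +4.8 kcal/mol.

From 638 reactions of this class 1,143 pairs were formed and counted: a reaction energy shifts by 3.8 kcal/mol in the median, a difference by 0.3 kcal/mol (sizes only); eight in ten differences change by 0.7 kcal/mol at most; ranking is possible in electronic energy for 887 pairs: in the zero-point-corrected energy the ranking comes out the same in 841, opposite in none, too close to call in 46; this pair is one of the pairs counted for the class.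

On a further pair from this class, the difference in electronic energy serves as the estimate in the zero-point-corrected energy, to within 0.7 kcal/mol eight times out of ten; the lower member stays the lower in 841 of 887 pairs that can be ranked; one reaction energy alone shifts by 3.8 kcal/mol in the median, at least double the 0.3 kcal/mol of a difference; what is measured is the change of the kind of energy, not the error of the harmonic treatment.

Carried over unchanged, this pair's difference would be off by 0.2 kcal/mol, within the 0.7 kcal/mol allowed; and the dimethoxymethyl member keeps the lower reaction energy from electronic energy to the zero-point-corrected energy.

How often such an estimate holds was counted on some computed cases of the class; for further cases it may hold less often.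

On the same geometries the more reliable ωB97M-V/def2-TZVP gives electronic reaction energies of -56.0 kcal/mol for the dimethoxymethyl member and -52.2 kcal/mol for the 2-fluorophenyl member.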